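`CC(C)/[CH:9]=[S+:8]/[O-:7].Brc1ccc([CH:6]=[CH2:5])cc1>>CC(C)[C@@H:9]1[S:8][O:7][CH2:5][C@H:6]1c1ccc(Br)cc1`

`CC(C)/[CH:9]=[S+:8]/[O-:7].C1CC([CH:6]=[CH2:5])C1>>CC(C)[C@H:9]1[S:8][O:7][CH2:5][C@@H:6]1C1CCC1`

The two reactions drawn here belong to one class: read from left to right, each is a 1,3-dipolar cycloaddition of a sulfine (a thiocarbonyl oxide) to an alkene.

Same in both: the sulfine. C9 is double-bonded to S8, S8 carries the formal positive charge, and O7 on S8 carries the formal negative one. C9 also holds an isopropyl group and one hydrogen. The alkene has the same core in both as well: C6 is double-bonded to C5, C5 is a bare methylene end, and C6 holds one hydrogen and the varied group.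

The bond changes are shared too. Two bonds form, C9-C6 and O7-C5. C9-S8 drops to a single bond, and C6-C5 drops to a single bond. Nothing is severed as drawn: all atoms of both partners end up in one molecule, and that molecule has no formal charges.

The group on C6 is the one difference. In the 4-bromophenyl member it is a benzene ring joined through one ring carbon, with bromine at the para position. In the cyclobutyl member it is a saturated four-membered carbon ring, also joined through one ring carbon. In both members, the group stands directly on C6, an atom that gains a bond.

Each product is a saturated ring of five atoms: one sulfur, one oxygen, three carbons. Going round, the ring runs C9, S8, O7, C5, C6 and back to C9. The isopropyl group stays on C9 and the varied group on C6, and both of those carbons are drawn as defined stereocentres.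

At 1.0 kcal/mol or less a gap counts as too close to call; the geometries come from B3LYP-D3(BJ)/def2-SVP for both levels; every barrier below is an electronic energy in the gas phase; a barrier means, for both members, the height above the separated molecules. The members are compared by their exo transition states, and the endo ones are left out.

At B3LYP/def2-SVP, the 4-bromophenyl member has a barrier of 18.3 kcal/mol and the cyclobutyl member one of 21.5 kcal/mol; the 4-bromophenyl member's is the lower by 3.2 kcal/mol.

For the 4-bromophenyl member the barrier at B3LYP-D3(BJ)/def2-SVP is 7.5 kcal/mol, for the cyclobutyl member it is 11.1 kcal/mol; between the two lies a gap of 3.6 kcal/mol, the 4-bromophenyl member being the lower.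

From B3LYP/def2-SVP to B3LYP-D3(BJ)/def2-SVP the 4-bromophenyl member's barrier moves by -10.8 kcal/mol and the cyclobutyl member's by -10.4 kcal/mol; the gap, the cyclobutyl member's barrier less the 4-bromophenyl member's, goes from +3.2 kcal/mol to +3.6 kcal/mol: a move of 0.4 kcal/mol.

Taking the counted pairs of the class together, 436 pairs of 356 reactions, the sizes of the moves have these medians: 10.2 kcal/mol for a barrier, 0.6 kcal/mol for a gap; for eight of ten gaps the move is 1.1 kcal/mol or less; 280 of the pairs have a gap that is called at B3LYP/def2-SVP: at B3LYP-D3(BJ)/def2-SVP the order is kept in 250 of these, turned round in none and too close to call in 30; this pair is among those counted.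

For a further pair of this class, what the gap is at B3LYP/def2-SVP serves as the estimate at B3LYP-D3(BJ)/def2-SVP, and eight of ten stay within 1.1 kcal/mol of that; a single barrier is another matter: its median move, 10.2 kcal/mol, is at least twice the gap's, 0.6 kcal/mol; what is counted is what the change of level does to a pair's gap, not the error of either level.

The gap of this pair moves by 0.4 kcal/mol, which lies within the 1.1 kcal/mol that covers eight cases of ten; and the order stands: the lower barrier is the 4-bromophenyl member's at B3LYP/def2-SVP and at B3LYP-D3(BJ)/def2-SVP.

How often such an estimate holds was counted on some computed cases of the class; for further cases it may hold less often.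

A basis as small as def2-SVP describes oxidised sulfur poorly. Outside that comparison, on the same geometries, the more reliable ωB97M-V/def2-TZVP gives barriers of 18.8 kcal/mol for the 4-bromophenyl member and 22.2 kcal/mol for the cyclobutyl member.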